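Bonds to make, read straight off `FC(F)(F)[C:9]([CH:8]=[CH2:2])=[O:7].C1C[CH:1]=[CH:4]O1>>FC(F)(F)[C:9]1=[CH:8][CH2:2][C@@H:1]2CCO[C@@H:4]2[O:7]1`: C2-C1 and O7-C4. No bond breaks outright. What has to give way is bond order: C2-C8, C9-O7 and C1-C4 each drop to a single bond, and C8-C9 rises to a double bond.

Now the partners, atom by atom. The open-chain one is a vinyl ketone: C2 is the terminal methylene carbon, C8 is the carbon next to the carbonyl, C9 is the carbonyl carbon, O7 is the carbonyl oxygen, and a trifluoromethyl group is attached to C9. That gives a run of four atoms, O7, C9, C8 and C2, with a double bond at each end. The other partner is a dihydrofuran, a five-membered ring with one oxygen and one double bond, C1-C4. C4 carries the ring oxygen and C1 carries a ring methylene.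

Which end of the run meets which end of the double bond? The drawing answers that: C2 meets C1 and O7 meets C4. C4 therefore ends up carrying two oxygens, O7 and the ring oxygen.

Walk round the new ring in the product: O7, C9, C8, C2, C1, C4. That is a six-membered ring with one oxygen, holding the C8-C9 double bond. The five-membered ring stays, and the two rings share C1-C4. C1 and C4 are the two stereocentres drawn in the product, each with one hydrogen.

At the saddle point the reacting atoms form a ring of six atoms, and the transition state is exo. How high does it stand?

Each number in a solvent rests on single points at the gas-phase geometries, in electronic energy at B3LYP-D3(BJ)/def2-SVP, and is set against the gas phase; the barrier is counted from the complex of the two partners; up to 0.5 kcal/mol counts as about the same. For this saddle point the calculation gives a barrier of 14.4 kcal/mol in the gas phase. The trifluoromethyl group stays on C9 on both sides of the arrow. In the conductor-like model acetonitrile lowers the barrier by 2.9 kcal/mol and toluene lowers it by 1.5 kcal/mol. O7 is a carbonyl oxygen on the left of the arrow and a ring oxygen on the right. In SMD acetonitrile lowers the barrier by 3.0 kcal/mol and toluene lowers it by 1.3 kcal/mol. The ring oxygen of the dihydrofuran keeps both its bonds throughout the step. Which of the two continuum models is used, the conductor-like one or SMD, moves the barrier by no more than 0.5 kcal/mol for either solvent. By charge is meant the IAO charge. The labelled atoms are the six of the new ring as drawn, C1, C2, C4, C8, C9 and O7: at them C2-C1 and O7-C4 form, C8-C9 rises to a double bond, and C2-C8, C9-O7 and C1-C4 each drop to a single bond. The labelled atoms bear 0.12 e more charge, whatever its sign, at the transition state than at the reactant end of the path. Take 100 steps computed alike whose labelled atoms bear over 0.10 e more charge, signs aside, at the transition state: acetonitrile in the conductor-like model lowers the barrier in 64 of them, leaves it about the same in 20 and raises it in 16; this step is among the 64 with the lower barrier; in SMD acetonitrile lowers this step's barrier.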